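Take the step as drawn and look at the groups around its reacting atoms: `O=C1CC[N+:2](=[CH2:6])[N-:4]1.C[C:7]#[C:5]Br>>C[C:7]1=[C:5](Br)[N:4]2C(=O)CC[N:2]2[CH2:6]1`. As drawn, from left to right, this step is a 1,3-dipolar cycloaddition of an azomethine imine to an alkyne. What do you find on the left? The azomethine imine is a five-membered ring of N2, N4, a carbonyl carbon and two methylene carbons. N2 carries the positive charge and a double bond to C6, a methylene end outside the ring. N4 carries the negative charge and stands next to the carbonyl carbon. And the alkyne? It is a chain of three carbons: C7 bears a methyl group, C5 bears a bromine atom, and C7-C5 is the triple bond. Now turn to the right-hand side. What is new there? C6-C7 forms and N4-C5 forms, and you have one neutral molecule with two five-membered rings that share N2 and N4. Which bonds are gone? You lose none outright: C6-N2 drops to a single bond, and C7-C5 is a double bond in the product. In the new ring, C6 stands between N2 and C7. The geometries come from B3LYP-D3(BJ)/def2-SVP and stay the same at both levels; by reaction energy is meant the difference between the separate, relaxed molecules of the two sides; the energies are electronic, in the gas phase. For this step the calculation gives a reaction energy of -60.7 kcal/mol at B3LYP-D3(BJ)/def2-SVP and of -52.0 kcal/mol at B3LYP-D3(BJ)/def2-TZVP, a shift of +8.7 kcal/mol. Over 448 counted steps of this class, the median shift is +9.2 kcal/mol, with eight of ten between +8.2 kcal/mol and +10.2 kcal/mol; among those counted, this step lies inside that span. For a further step in this class, the class's rule gives that step's reaction energy at B3LYP-D3(BJ)/def2-TZVP as the one at B3LYP-D3(BJ)/def2-SVP plus 9.2 kcal/mol, with a margin of 1.0 kcal/mol, as far as that span reaches from the median; the margin is on the shift between the two levels alone, not on how accurate either level is. For this step the rule yields -60.7 kcal/mol plus 9.2 kcal/mol, that is -51.5 kcal/mol; the calculation at B3LYP-D3(BJ)/def2-TZVP has -52.0 kcal/mol, a gap of 0.5 kcal/mol, inside the margin; without the median shift the two values lie 8.7 kcal/mol apart.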